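The bonds to be made and broken can be read from the reaction as drawn: `C[C:6]#[N+:4][CH2-:7].C[C:2]#[C:5]c1cccc([N+](=O)[O-])c1>>C[C:6]1=[N:4][CH2:7][C:5](c2cccc([N+](=O)[O-])c2)=[C:2]1C`.

The step drawn here, read from left to right, is a 1,3-dipolar cycloaddition of a nitrile ylide to an alkyne.

C6-C2 and C7-C5 are the two new bonds, each joining an atom of the nitrile ylide to an atom of the alkyne. Neither molecule loses an atom, and no connection between two atoms is cut outright; what goes is one bond out of each triple bond. The nitrile ylide has a formal positive charge on N4 and a formal negative charge on C7, a methylene carbon, and a methyl group sits on C6. The alkyne has its triple bond between C2 and C5, with a methyl group on C2. On C5 it has a phenyl ring that carries a nitro group meta to the point of attachment. The methyl-bearing end of the alkyne, C2, bonds to the methyl-bearing carbon of the ylide, C6. The aryl-bearing end, C5, bonds to the methylene end, C7. The product is a single molecule with a five-membered ring made of C6, N4, C7, C5 and C2. In that ring C2-C5 is a double bond, and the carbon-nitrogen triple bond of the ylide appears as a carbon-nitrogen double bond. N4 and C7 carry no formal charge in the product. The two methyl groups stand on neighbouring ring atoms, and the nitrophenyl group stands next to the ring methylene.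

Everything here is at B3LYP-D3(BJ)/def2-SVP in the gas phase, the geometries and harmonic frequencies too; the class is one in which two molecules become one; the two reaction energies told here are taken between the separate, relaxed molecules of the two sides, as the product side's energy less the reactant side's; free energies are for ideal gases at 298.15 K, each species at 1 atm. In electronic energy the reaction energy is -91.3 kcal/mol, in free energy -70.7 kcal/mol: this step's correction comes to +20.6 kcal/mol. By itself the entropy term is +16.7 kcal/mol: of two molecules' translation and rotation only one molecule's is left in the product; the remaining +3.9 kcal/mol of the correction comes from zero-point energy and thermal enthalpy. Across all classes, over 22,021 computed steps in which two molecules become one (none larger than 28 non-hydrogen atoms), the corrections have their median at +18.1 kcal/mol; +16.1 kcal/mol to +19.7 kcal/mol holds four in five; for a similar step of a class not counted here: add 18.1 kcal/mol to its electronic reaction energy; margin 2.0 kcal/mol. That margin comes from the classes counted, most of them cycloadditions, and does not hold for every class: many steps that join two molecules add only about 15 kcal/mol. Set apart as this class, 296 counted steps show a median correction of +19.5 kcal/mol, with +18.7 kcal/mol to +20.5 kcal/mol for four in five; this step lies over that range. For a further step of the class: add 19.5 kcal/mol to its electronic reaction energy to obtain the one in free energy; margin 1.0 kcal/mol, as far as that range reaches from the median; what the margin covers is the correction's spread, not the error of a reaction energy. For this step the coarser estimate is -73.2 kcal/mol, the computed value -70.7 kcal/mol: 2.5 kcal/mol away, outside the coarser rule's margin of 2.0 kcal/mol. The class's rule, worked likewise: -91.3 kcal/mol plus 19.5 kcal/mol gives -71.8 kcal/mol, 1.1 kcal/mol from the computed -70.7 kcal/mol, outside the class's margin of 1.0 kcal/mol; the nearer estimate is the class's.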